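`COC/[C:7](C)=[S+:4]/[O-:9].c1coc([C:2]#[CH:5])n1`

The ring of reacting atoms at the saddle point has five members, C7, S4, O9, C2 and C5, and the labels belong to the reaction as drawn: `COC/[C:7](C)=[S+:4]/[O-:9].c1coc([C:2]#[CH:5])n1>>COC[C@:7]1(C)[S:4][O:9][C:2](c2ncco2)=[CH:5]1`. Two partners stand on the left. In `COC/[C:7](C)=[S+:4]/[O-:9]` the carbon C7 carries a methyl group and a methoxymethyl group and is doubly bonded to S4, which bears a formal positive charge; S4 also holds O9, which bears a formal negative charge. The atoms C7, S4 and O9 thus form a chain of three, with C7 and O9 at its ends. In `[CH:5]#[C:2]c1ncco1` a triple bond joins C2 to C5: C2 carries an oxazole ring through the ring carbon between oxygen and nitrogen, and C5 is the terminal carbon with its one hydrogen.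

The product as drawn settles how the two partners are joined. C7 meets the terminal carbon C5, and O9 meets C2, the carbon with the oxazole ring. C7-C5 forms and O9-C2 forms in the same step, so two bonds form and a ring closes through C7, S4, O9, C2 and C5. C7-S4 drops to a single bond. C5-C2 drops to a double bond, with the oxazole ring still on C2 and the hydrogen still on C5. S4 and O9 are drawn with a single bond on both sides, and the product carries neither of the formal charges. C7, with its four different substituents, is a stereocentre in the product as drawn.

What the structures leave open is a plain question: how high is the barrier to this ring closure?

Each number in a solvent rests on single points at the gas-phase geometries, in electronic energy at B3LYP-D3(BJ)/def2-SVP, and is set against the gas phase; the barrier is counted from the complex of the two partners; up to 0.5 kcal/mol counts as about the same. For this ring closure the calculation finds a barrier of 21.7 kcal/mol in the gas phase. In acetonitrile the conductor-like model lowers the barrier by 1.4 kcal/mol and SMD lowers it by 2.1 kcal/mol. In toluene the conductor-like model lowers the barrier by 0.6 kcal/mol and SMD lowers it by 1.1 kcal/mol. Of the two solvents in the conductor-like model, acetonitrile gives the lower barrier, by 0.8 kcal/mol. By charge is meant the IAO charge. The labelled atoms are, as drawn, the carbon C7, the sulfur S4 and the oxygen O9 of `COC/[C:7](C)=[S+:4]/[O-:9]` and the alkyne carbons C2 and C5 of `[CH:5]#[C:2]c1ncco1`, and the bonds that change at them are C7-C5, O9-C2, C7-S4, C5-C2 and S4-O9. Signs aside, the labelled atoms bear 0.33 e less charge at the transition state than at the reactant end of the path. Of every 100 steps computed alike whose labelled atoms bear over 0.10 e less charge, signs aside, at the transition state, acetonitrile in the conductor-like model lowers the barrier in 31, leaves it about the same in 35 and raises it in 34: this step is one of the 31 with the lower barrier; in SMD acetonitrile lowers this step's barrier. This step's gas-phase barrier is better taken from ωB97M-V/def2-TZVP, which on the same geometries gives 29.2 kcal/mol.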